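Which bonds are gone and which are new on the product side of `CC[C:1]1=[CH:5][S:7][C@H:3]1C>>CC/[C:1]([CH:5]=[S:7])=[CH:3]\C`?

C3 carries a methyl group and a hydrogen and is a stereocentre as drawn, C1 beside it carries an ethyl group, and C5 carries a hydrogen. The reactant is a four-membered ring with one sulfur atom and one carbon-carbon double bond in it. As drawn, from left to right, this step is a four-electron ring opening of a 2H-thiete. The product is an open-chain thioaldehyde that also holds a carbon-carbon double bond. S7-C3 breaks, and no new sigma link joins two atoms that were apart in the reactant. S7-C5 rises to a double bond, which makes the thioaldehyde group. C1-C3 rises to a double bond, and C5-C1 drops to a single bond. The stereocentre at C3 is gone on the product side, where C3 is an alkene carbon. Across C1-C3, as drawn, the methyl group on C3 stands cis to the ethyl group on C1 and trans to C5.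

In this class one molecule becomes another; a single level serves throughout, B3LYP-D3(BJ)/def2-SVP in the gas phase, for geometries and harmonic frequencies too; each reaction energy is the difference between the reactant and the product, each at its lowest located minimum: what the product side has, less what the reactant side has; 298.15 K, every species an ideal gas at 1 atm. The correction of this step is -0.7 kcal/mol: its reaction energy is -9.4 kcal/mol in electronic energy and -10.1 kcal/mol in free energy. The number of molecules stays the same, so translation and nearly all rotation carry over: the entropy term alone comes to -0.9 kcal/mol; the rest of the correction, +0.2 kcal/mol, is zero-point energy and thermal enthalpy. Class aside, over 14,077 computed steps in which one molecule becomes another, none larger than 26 non-hydrogen atoms, the middle one of the corrections is 0.0 kcal/mol; four in five stay between -1.7 kcal/mol and +2.8 kcal/mol; where no class is known, nothing is added to the electronic reaction energy; keep a margin of 2.8 kcal/mol. In this class by itself 52 steps are counted: a median correction of -0.9 kcal/mol, with four in five from -1.5 kcal/mol to -0.2 kcal/mol; this step's own correction lies inside that range. To estimate the reaction energy in free energy of a further step of this class, take 0.9 kcal/mol off its electronic reaction energy and allow 0.7 kcal/mol, that range's farthest reach from its median; such a margin covers the correction alone and says nothing of how accurate either reaction energy is. Worked on this step, the rule by the count of molecules keeps -9.4 kcal/mol; computed: -10.1 kcal/mol; 0.7 kcal/mol apart, inside the count's margin of 2.8 kcal/mol. With the class known, -9.4 kcal/mol less 0.9 kcal/mol comes to -10.3 kcal/mol, which leaves 0.2 kcal/mol to the computed -10.1 kcal/mol, inside the class's margin of 0.7 kcal/mol; here the class's rule comes nearer.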